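In the substrate of `n1(c(/C=C2/C(N(C(=S)S2)CC(O)=O)=O)nc2cc([cH:6][cH:1]c12)OC)Cc1ccc(cc1)C.[CH3:9]>>O=C1N(C(S/C1=C\c1nc2C=C([C@H:6]([CH3:9])[CH:1]c2n1Cc1ccc(cc1)C)OC)=S)CC(=O)O`, C6 and C1 are neighbouring ring carbons that each carry one hydrogen. C6 is bonded to the methoxy-bearing ring carbon, and C1 is bonded to the ring-fusion carbon that holds the nitrogen with the methylbenzyl group. In kind, the step is an attack of a small carbon radical at a ring carbon of a six-membered aromatic ring. The drawn change is one new bond, C6-C9, and nothing breaks. In the product C6-C1 is drawn as a single bond, and the unpaired electron is drawn on C1.

From these structures the forecaster reasoned that the benzo ring would lose part of its aromatic character and that the new sigma bond would pay for this loss. It expected the unpaired spin to spread onto C1, the methoxy-bearing carbon and the ring-fusion carbon para to C6. The forecaster argued that the fused imidazole ring should delocalize this spin further. It reasoned that conjugation through the vinyl link to the thioxothiazolidinone ring would make the arene a little easier to attack than benzene. The methoxy group should offer some stabilization on its spin-bearing carbon, though its donation should do little for a weakly nucleophilic radical. The forecaster concluded that the barrier should lie a little under that of benzene. It expected an early transition state with a long forming bond, and it judged that the slightly reduced barrier would put that bond at or just above the value for benzene.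

The optimised saddle point has C6-C9 at 2.23 Å at the transition state, set beside a C6-C9 separation of 1.54 Å at the path's end. Concerning the forming bond at the saddle point, the blind guess of 2.31 Å for C6-C9 at the saddle point is 0.08 Å longer than the calculated value. Within the ring, the calculation returns C6-C1 at 1.37 Å at the reactant end, C6-C1 at 1.40 Å at the transition state and C6-C1 at 1.50 Å at the end of the path.

Now the energies: gas-phase electronic energy is meant, counted from the separate molecules. Both energies and geometries come from OrbMol v2, which is a neural network potential. This step has a barrier of 7.8 kcal/mol. The blind forecast of 7.5 kcal/mol for the barrier lies 0.3 kcal/mol under the calculated value. The balance of the whole step is a -25.8 kcal/mol reaction energy between the isolated, relaxed molecules of the two sides. One initial conformer underlies the barrier. The potential was built to copy ωB97M-V in def2-TZVPD. To match DFT on steps of this kind, the energy of the separated reactants was raised by four tenths of a kcal/mol.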